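`Br[C:6]#[N+:8][O-:3].CS[C:4]1=[CH:7]C(=O)C=CC1=O`

Begin with the ring of five atoms in which the bonds change: C6, N8 and O3 come from one molecule, C4 and C7 from the other. Here is the step as drawn: `Br[C:6]#[N+:8][O-:3].CS[C:4]1=[CH:7]C(=O)C=CC1=O>>CS[C@:4]12C(=O)C=CC(=O)[C@H:7]1[O:3][N:8]=[C:6]2Br`. As drawn, from left to right, this step is a 1,3-dipolar cycloaddition of a nitrile oxide to an alkene. Read the structures. C6 carries the bromine, and O3 is the negatively charged end of the chain through N8. C4 and C7 are the double-bonded pair of the ring with the two carbonyl groups, and C4 bears the methylthio group. Two bonds form, C6-C4 and O3-C7, C6-N8 drops from a triple to a double bond, and C4-C7 drops to a single bond.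

Now, how high is the barrier of this step? And does "the barrier" stay one number when you change the kind of energy, or the level? Unless something else is named, barriers are counted from the separated molecules and given in electronic energy, in the gas phase, at ωB97M-V/def2-TZVP//B3LYP-D3(BJ)/def2-SVP. On that footing, the calculation gives a barrier of 12.1 kcal/mol at ωB97M-V/def2-TZVP//B3LYP-D3(BJ)/def2-SVP in the gas phase, in electronic energy, above the separated molecules.

Go through the kinds of energy one at a time. What does zero-point energy do? You now have a barrier of 12.3 kcal/mol at ωB97M-V/def2-TZVP//B3LYP-D3(BJ)/def2-SVP in the gas phase, in electronic energy with zero-point energy, above the separated molecules. Enthalpy is next, and the saddle point shows a barrier of 11.7 kcal/mol at ωB97M-V/def2-TZVP//B3LYP-D3(BJ)/def2-SVP in the gas phase, in enthalpy, above the separated molecules. Then comes free energy, with a barrier of 25.0 kcal/mol at ωB97M-V/def2-TZVP//B3LYP-D3(BJ)/def2-SVP in the gas phase, in free energy (harmonic, 1 atm), above the separated molecules. And the low modes? Treat them the other way and you read a barrier of 25.2 kcal/mol at ωB97M-V/def2-TZVP//B3LYP-D3(BJ)/def2-SVP in the gas phase, in free energy (low modes after Grimme, 1 atm), above the separated molecules.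

One choice remains. For dissolved species, the standard state of a free energy is the fixed reference concentration at which each species is counted. Make that switch and you have a barrier of 23.1 kcal/mol at ωB97M-V/def2-TZVP//B3LYP-D3(BJ)/def2-SVP in the gas phase, in free energy (harmonic, 1 M), above the separated molecules. Make it with the low modes after Grimme and you arrive at a barrier of 23.3 kcal/mol at ωB97M-V/def2-TZVP//B3LYP-D3(BJ)/def2-SVP in the gas phase, in free energy (low modes after Grimme, 1 M), above the separated molecules.

Now hold the geometries still and vary the level. With the saddle point and the minima on both sides kept as optimised at B3LYP-D3(BJ)/def2-SVP, the barrier in electronic energy above the separated molecules in the gas phase comes to 7.4 kcal/mol at B3LYP-D3(BJ)/def2-SVP, 11.3 kcal/mol at M06-2X/6-31G(d), 16.5 kcal/mol at M06-2X/def2-TZVP and 12.1 kcal/mol at ωB97M-V/def2-TZVP. How far does each stand from the level of the geometry itself? With B3LYP-D3(BJ)/def2-SVP as the reference, M06-2X/6-31G(d)//B3LYP-D3(BJ)/def2-SVP gives a barrier, counted from the separated molecules, that is 3.9 kcal/mol higher, in electronic energy in the gas phase. Likewise, with B3LYP-D3(BJ)/def2-SVP as the reference, M06-2X/def2-TZVP//B3LYP-D3(BJ)/def2-SVP gives a barrier, counted from the separated molecules, that is 9.1 kcal/mol higher, in electronic energy in the gas phase.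

Where does the step lead? The path ends with a -25.4 kcal/mol reaction energy at B3LYP-D3(BJ)/def2-SVP in the gas phase, in electronic energy, between the minima at the two ends of the path. The same path shows a -36.4 kcal/mol reaction energy at ωB97M-V/def2-TZVP//B3LYP-D3(BJ)/def2-SVP in the gas phase, in electronic energy, between the minima at the two ends of the path.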